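`C/[C:7](C1OCCO1)=[S+:9]\[O-:3].FC(F)(F)[C:2]#[CH:4]>>C[C@@:7]1(C2OCCO2)[S:9][O:3][CH:4]=[C:2]1C(F)(F)F`

`C/[C:7](c1cccc(Cl)c1)=[S+:9]\[O-:3].FC(F)(F)[C:2]#[CH:4]>>C[C@:7]1(c2cccc(Cl)c2)[S:9][O:3][CH:4]=[C:2]1C(F)(F)F`

The two reactions shown share their class: either one, taken from left to right as drawn, is a 1,3-dipolar cycloaddition of a sulfine (a thiocarbonyl oxide) to an alkyne.

One change separates the two drawings: the group on C7, a 1,3-dioxolan-2-yl ring in the 1,3-dioxolan-2-yl member and a 3-chlorophenyl ring in the 3-chlorophenyl member. Left-hand side, both members: two separate molecules. One is the sulfine, where C7 carries a methyl group and the varied group and is double-bonded to S9; S9 bears a positive formal charge, and O3, bonded to S9, bears a negative one. The other is the alkyne, with C2 triple-bonded to C4, a trifluoromethyl group on C2 and a hydrogen on C4. Right-hand side: one molecule, with a five-membered ring running C7, S9, O3, C4, C2 and back to C7, and both formal charges are gone. New bonds: C7-C2 forms and O3-C4 forms. Two drawn bonds stay in place at a reduced order: C7-S9 drops to a single bond, and C2-C4 drops to a double bond. Now the position of the varied group. On both sides it sits directly on C7, an atom whose bonds change, and on the right-hand side C7 is a ring atom. The 1,3-dioxolan-2-yl group is attached through the ring carbon between its two oxygens. The 3-chlorophenyl group is attached through a ring carbon, and its chlorine stands on the ring carbon two bonds along from that attachment point.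

Which member has the lower, that is the more negative, reaction energy is said only for differences above 1.0 kcal/mol; neither the kind of energy nor the medium changes: each number is an electronic reaction energy in the gas phase; right-hand side less left-hand side, taken between the separate, relaxed molecules of the two sides: that is either member's reaction energy; reactants and products keep the structures optimised at B3LYP-D3(BJ)/def2-SVP, at whichever level their energy is computed.

At B3LYP-D3(BJ)/def2-SVP the reaction energy of the 1,3-dioxolan-2-yl member is -73.1 kcal/mol and that of the 3-chlorophenyl member -65.1 kcal/mol: a difference of 8.0 kcal/mol, and the 1,3-dioxolan-2-yl member lies lower.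

Taken at B3LYP-D3(BJ)/def2-TZVP, the reaction energy is -52.2 kcal/mol in the 1,3-dioxolan-2-yl member's case and -45.5 kcal/mol in the 3-chlorophenyl member's; the difference comes to 6.7 kcal/mol, and the lower value belongs to the 1,3-dioxolan-2-yl member.

Run the 3-chlorophenyl member's reaction forwards and the 1,3-dioxolan-2-yl member's backwards, on paper: the energy of that exchange is the 3-chlorophenyl member's reaction energy less the 1,3-dioxolan-2-yl member's.

The shifts from B3LYP-D3(BJ)/def2-SVP to B3LYP-D3(BJ)/def2-TZVP are +20.9 kcal/mol (the 1,3-dioxolan-2-yl member) and +19.6 kcal/mol (the 3-chlorophenyl member); that takes the difference from +8.0 kcal/mol to +6.7 kcal/mol: a change of 1.3 kcal/mol.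

Within the class (566 counted pairs from 461 reactions), signs aside, the median is 18.9 kcal/mol for a reaction energy's shift and 0.6 kcal/mol for a difference's change, and 1.3 kcal/mol bounds the change in eight pairs out of ten; 435 pairs can be ranked at B3LYP-D3(BJ)/def2-SVP, and at B3LYP-D3(BJ)/def2-TZVP the ranking is unchanged in 389, reversed in none and lost, as too close, in 46; that count includes this pair.

If a further pair from the class is to be judged, the difference at B3LYP-D3(BJ)/def2-SVP serves as the estimate at B3LYP-D3(BJ)/def2-TZVP, to within 1.3 kcal/mol eight times out of ten; the ranking is kept in 389 of 435 ranked pairs; for a single reaction energy the median shift is 18.9 kcal/mol, two times the difference's 0.6 kcal/mol or more; whether either level is right in itself, these counts do not say.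

This pair's own difference changes by 1.3 kcal/mol between the two settings, within the rule's 1.3 kcal/mol; at B3LYP-D3(BJ)/def2-SVP as at B3LYP-D3(BJ)/def2-TZVP, the lower reaction energy belongs to the 1,3-dioxolan-2-yl member.

How often such an estimate holds was counted on some computed cases of the class; for further cases it may hold less often.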